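The first reaction is drawn as `C[C-:6](C)/[O+:12]=[N:7]\O.C#[CH:4]>>C#[C:4][C:6](C)(C)[O:12][NH:7]O`, and the second reaction as `[CH2:2]=[NH+:3][CH2-:11].[NH2+]=[CH:8][NH-:9]>>N[CH:8]1[NH:9][CH2:11][NH:3][CH2:2]1`. Which has the higher free-energy barrier, the addition of acetylene across a charged carbon-oxygen-nitrogen chain or the closing of a five-membered ring between charged chains, and how far apart do the two lie?

The first reaction starts from `C[C-:6](C)/[O+:12]=[N:7]\O` and acetylene, `C#[CH:4]`. C6 carries two methyl groups and a formal negative charge. It is bound to O12, which carries a formal positive charge, and O12 is joined by a double bond to N7. N7 in turn bears a hydroxyl group. Both charges of the chain therefore sit on C6 and O12, and N7 has none. In acetylene, C4 is one of the two triply bonded carbons and carries H4; the other carbon has a hydrogen of its own.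

At these atoms C6-C4 forms, which joins the acetylene unit to the carbon with the methyl groups. C4-H4 breaks. N7-H4 forms, and the former H4 sits on N7 in the product, `C#[C:4][C:6](C)(C)[O:12][NH:7]O`. That product has no formal charges and no ring. C6 now bears both methyl groups, O12 and the acetylene unit, whose triple bond is still there. N7 bears O12, the hydroxyl group and the former H4. The hydrogens of this reaction sit on the methyl groups, on the hydroxyl group and on the acetylene carbons, and H4 is the one that changes its atom.

The second reaction starts from `[CH2:2]=[NH+:3][CH2-:11]` and `[NH2+]=[CH:8][NH-:9]`. In the former, C2 is a methylene end joined by a double bond to N3, which bears a hydrogen and a formal positive charge. N3 is also bound to C11, a methylene end with a formal negative charge. In the latter, C8 carries one hydrogen, a double bond to a nitrogen with two hydrogens and a formal positive charge, and a single bond to N9, which bears one hydrogen and a formal negative charge.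

Here C11-N9 forms and C8-C2 forms, so a five-membered ring closes, with C8, N9, C11, N3 and C2 in turn around it. C11-N9 joins the two atoms drawn with negative charges, and C8-C2 joins the two carbons drawn with double bonds. C2-N3 drops to a single bond, as does the bond from C8 to the nitrogen with two hydrogens. In the product, `N[CH:8]1[NH:9][CH2:11][NH:3][CH2:2]1`, the nitrogen with two hydrogens stands outside the ring as an amino group on C8, and no formal charges remain. Every hydrogen in this drawing stays on the atom that carried it at the start.

Laid next to each other, the drawings share some features. Two bonds form in each reaction, and each product is free of formal charges. They part in others. The first product is an open chain and the second a ring. Acetylene enters with no formal charges, whereas in the second reaction every species on the left carries a positive and a negative charge. The new bonds of the first reaction join carbon to carbon and nitrogen to hydrogen; those of the second reaction join carbon to carbon and carbon to nitrogen.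

Side by side, in the first reaction a hydrogen is among the atoms whose bonds form or break, in the second reaction none is; both start from two molecules and end as one; the two are paired because their electronic barriers lie within 5.0 kcal/mol, their heavy atoms within three, they share no molecule and are not of one class.

All barriers here stand at ωB97M-V/def2-TZVP on geometries from B3LYP-D3(BJ)/def2-SVP in the gas phase; each barrier is counted from the separated molecules. A frequency calculation at B3LYP-D3(BJ)/def2-SVP gives the zero-point and thermal terms; the temperature is 298.15 K.

From electronic energy to free energy, the first reaction's barrier in kcal/mol reads 6.4 (electronic energy), 7.1 (zero-point energy added), 5.9 (enthalpy), 18.2 (free energy, harmonic, 1 atm), 15.8 (free energy, low modes after Grimme, 1 M).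

For the second reaction, in kcal/mol: 6.0 in electronic energy, 8.2 with zero-point energy, 7.0 as an enthalpy, 19.8 as a free energy (harmonic, 1 atm), 17.9 as a free energy (low modes after Grimme, 1 M).

At 298.15 K a move of the standard state from 1 atm to 1 M takes 1.9 kcal/mol (RT ln 24.46) off both free-energy barriers: two molecules become one saddle point in each reaction. Apart from the standard state, the last step moves the first reaction's barrier by -0.5 and the second's by 0.0 kcal/mol: the low modes' treatment after Grimme.

The two barriers, within 1.0 kcal/mol of each other in electronic energy, lie 2.1 kcal/mol apart in free energy (low modes after Grimme, 1 M), the second reaction's the higher. Step by step, the first reaction's barrier less the second's changes by -1.5 with zero-point energy, by 0.0 on the way to enthalpy, by -0.5 on the way to free energy and by -0.5 kcal/mol in the last step: together -2.5 kcal/mol, from +0.4 kcal/mol in electronic energy to -2.1 kcal/mol in free energy (low modes after Grimme, 1 M); a plus raises the first reaction's barrier against the second's. No other step moves the gap as far as zero-point energy does; that step leads in 57 of every 100 pairs of this kind (a hydrogen at the changing bonds in one reaction alone; both from two molecules to one) chosen as this one is, computed alike, in which one step leads at all. With zero-point energy the first reaction's barrier changes by +0.7 and the second reaction's by +2.2 kcal/mol: the lower step is the first reaction's.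

C4-H4 sits on the acetylene carbon that is bound to C6 in the product, and it is the bond that breaks. The drawings show nine bonds to hydrogen at the start of the first reaction and nine at the start of the second. The first reaction has nine modes above 2,500 cm-1 in the two separate molecules and eight at the saddle point; the second has nine and nine; in both the first count equals the number of bonds to hydrogen atoms; in the first reaction one bond to hydrogen breaks, C4-H4, and one such mode is missing at the saddle point; in the second reaction none breaks and none is missing.

The modes above 2,500 cm-1 move the first reaction's barrier by -4.8 and the second's by -0.4 kcal/mol: the first reaction's part is the lower; all other modes together move the first's by +5.5 and the second's by +2.6 kcal/mol. In the first reaction all other modes together give more than the modes above 2,500 cm-1 take. The zero-point step is the lower where a hydrogen is among the atoms whose bonds form or break, as in 67 of 100 pairs of this kind; here every pair of the kind is counted, whichever step leads, and only the two zero-point steps are compared.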